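Which bonds have to be made and broken in `COc1cccc([C:7]2=[CH:2][C@@H:3](C)[N:8]=[N:5][CH2:1]2)c1>>COc1cccc([C:7](/[CH:2]=[CH:3]/C)=[CH2:1])c1.[N:8]#[N:5]`? C3-N8 and C1-N5 break, and those are the two bonds that go. C3-C2 rises to a double bond, C7-C1 rises to a double bond, C2-C7 drops to a single bond, and N5-N8 ends as the triple bond of dinitrogen. Reading the drawn ring: it has six atoms, C7, C2, C3, N8, N5 and C1, with a methyl group on C3 and the methoxyphenyl group on C7. N5 and N8 leave as one molecule, and the four carbons C1, C7, C2 and C3 stay behind as an open chain.

The step drawn here, read from left to right, is a retro-Diels-Alder loss of dinitrogen from a 3,6-dihydropyridazine to a diene.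

The saddle point and the minima on both sides were optimised at B3LYP-D3(BJ)/def2-SVP, and every other level in these notes is a single point on those geometries. What does going from that level to each of the others do to the barrier? How high is the barrier at each level? And what reaction energy does each level give?

What follows is electronic energy at B3LYP-D3(BJ)/def2-SVP in the gas phase wherever nothing else is named, with each barrier counted from the reactant at its lowest located minimum.

Shifts come now, taking one functional after another, with both basis sets in turn where a functional has two. To open the run, in electronic energy in the gas phase, the change from B3LYP-D3(BJ)/def2-SVP to PBE0-D3(BJ)/def2-SVP//B3LYP-D3(BJ)/def2-SVP raises the barrier, counted from the reactant at its lowest located minimum, by 3.8 kcal/mol. For its partner with the other basis set, in electronic energy in the gas phase, the change from B3LYP-D3(BJ)/def2-SVP to PBE0-D3(BJ)/def2-TZVP//B3LYP-D3(BJ)/def2-SVP raises the barrier, counted from the reactant at its lowest located minimum, by 2.4 kcal/mol. The next functional also comes with two basis sets, and here in electronic energy in the gas phase, the change from B3LYP-D3(BJ)/def2-SVP to ωB97X-D/def2-SVP//B3LYP-D3(BJ)/def2-SVP raises the barrier, counted from the reactant at its lowest located minimum, by 5.6 kcal/mol. With the second of those basis sets, in electronic energy in the gas phase, the change from B3LYP-D3(BJ)/def2-SVP to ωB97X-D/6-311+G(d,p)//B3LYP-D3(BJ)/def2-SVP raises the barrier, counted from the reactant at its lowest located minimum, by 4.0 kcal/mol. The remaining level stands alone in its functional, and for that one in electronic energy in the gas phase, the change from B3LYP-D3(BJ)/def2-SVP to M06-2X/def2-TZVP//B3LYP-D3(BJ)/def2-SVP raises the barrier, counted from the reactant at its lowest located minimum, by 2.1 kcal/mol.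

Now the barriers themselves, in the same order, opening with the geometry's own level. The starting point is a barrier in electronic energy above the reactant at its lowest located minimum at B3LYP-D3(BJ)/def2-SVP in the gas phase that comes to 9.2 kcal/mol. The first single point has a barrier in electronic energy above the reactant at its lowest located minimum at PBE0-D3(BJ)/def2-SVP//B3LYP-D3(BJ)/def2-SVP in the gas phase that comes to 12.9 kcal/mol. Its partner has a barrier in electronic energy above the reactant at its lowest located minimum at PBE0-D3(BJ)/def2-TZVP//B3LYP-D3(BJ)/def2-SVP in the gas phase that comes to 11.6 kcal/mol. The next pair opens with a barrier in electronic energy above the reactant at its lowest located minimum at ωB97X-D/def2-SVP//B3LYP-D3(BJ)/def2-SVP in the gas phase that comes to 14.7 kcal/mol. It closes with a barrier in electronic energy above the reactant at its lowest located minimum at ωB97X-D/6-311+G(d,p)//B3LYP-D3(BJ)/def2-SVP in the gas phase that comes to 13.2 kcal/mol. The run ends on a barrier in electronic energy above the reactant at its lowest located minimum at M06-2X/def2-TZVP//B3LYP-D3(BJ)/def2-SVP in the gas phase that comes to 11.3 kcal/mol.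

The last open question is the other end of the step, with the diene and dinitrogen apart, and the order of levels stays as it was. The geometry's own level has a reaction energy in electronic energy between the separate, relaxed molecules of the two sides at B3LYP-D3(BJ)/def2-SVP in the gas phase that comes to -30.2 kcal/mol. The first single point shows a reaction energy in electronic energy between the separate, relaxed molecules of the two sides at PBE0-D3(BJ)/def2-SVP//B3LYP-D3(BJ)/def2-SVP in the gas phase that comes to -22.5 kcal/mol. Its partner shows a reaction energy in electronic energy between the separate, relaxed molecules of the two sides at PBE0-D3(BJ)/def2-TZVP//B3LYP-D3(BJ)/def2-SVP in the gas phase that comes to -26.8 kcal/mol. The next pair opens with a reaction energy in electronic energy between the separate, relaxed molecules of the two sides at ωB97X-D/def2-SVP//B3LYP-D3(BJ)/def2-SVP in the gas phase that comes to -28.2 kcal/mol. It closes with a reaction energy in electronic energy between the separate, relaxed molecules of the two sides at ωB97X-D/6-311+G(d,p)//B3LYP-D3(BJ)/def2-SVP in the gas phase that comes to -32.5 kcal/mol. The run ends on a reaction energy in electronic energy between the separate, relaxed molecules of the two sides at M06-2X/def2-TZVP//B3LYP-D3(BJ)/def2-SVP in the gas phase that comes to -36.2 kcal/mol.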